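`NC(=O)[CH2:5]/[CH:2]=[CH:8]\[CH:11]=[CH:9]/[CH:1]=[CH2:3]>>NC(=O)/[CH:5]=[CH:2]/[CH:8]=[CH:11]\[CH:9]=[CH:1]/[CH3:3]`

`c1ccc([CH2:5]/[CH:2]=[CH:8]\[CH:11]=[CH:9]/[CH:1]=[CH2:3])nc1>>c1ccc(/[CH:5]=[CH:2]/[CH:8]=[CH:11]\[CH:9]=[CH:1]/[CH3:3])nc1`

Read from left to right, both reactions drawn here are of one class: each is a [1,7]-sigmatropic hydrogen shift.

Both reactions run along the same chain of seven carbons, joined in the order C5, C2, C8, C11, C9, C1, C3. In each reactant, C5 is a saturated carbon carrying H5 and one substituent, the double bonds lie at C2-C8, C11-C9 and C1-C3, and C3 is the methylene end. The bond H5-C5 breaks and the bond H5-C3 forms in the same step. C5-C2, C8-C11 and C9-C1 each rise to a double bond. C2-C8, C11-C9 and C1-C3 each drop to a single bond. The one group that is changed is the substituent on C5, the atom that loses H5. The carbamoyl member bears a carbamoyl group there, attached through its carbonyl carbon, and its reactant is a primary amide. The 2-pyridyl member bears a 2-pyridyl group there. This group is a six-membered ring with one nitrogen, attached through the ring carbon next to that nitrogen. In each product, C3 is a methyl end. The carbamoyl member's product is a primary amide with a conjugated triene on its carbonyl carbon, and the 2-pyridyl member's product is a pyridine carrying that triene on the ring carbon next to the nitrogen.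

No lower barrier is named where the two lie within 1.0 kcal/mol; the numbers compared are electronic energies at B3LYP-D3(BJ)/def2-SVP; either member's barrier starts from the reactant at its lowest located minimum; the geometries come from the gas phase for both media.

The carbamoyl member's barrier stands at 18.9 kcal/mol and the 2-pyridyl member's at 17.2 kcal/mol in the gas phase; the gap is 1.7 kcal/mol, and the lower barrier is the 2-pyridyl member's.

In a conductor-like polarizable continuum model of toluene the barrier is 18.9 kcal/mol for the carbamoyl member and 17.6 kcal/mol for the 2-pyridyl member; the gap is 1.3 kcal/mol, and the lower barrier is the 2-pyridyl member's.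

Set against the gas phase, the conductor-like model of toluene moves the carbamoyl member's barrier by 0.0 kcal/mol and the 2-pyridyl member's by +0.4 kcal/mol: the gap (the 2-pyridyl member's barrier less the carbamoyl member's) goes from -1.7 kcal/mol to -1.3 kcal/mol and so moves by 0.4 kcal/mol.

Across 164 counted pairs of 66 reactions in this class, the same change of medium moves a barrier by 0.3 kcal/mol in the median and a pair's gap by 0.1 kcal/mol, sizes without sign; eight of ten gaps move by 0.3 kcal/mol or less; counted over the 102 pairs whose gap is called in the gas phase: the same order in the conductor-like model of toluene in 98, the other order in none, too close to call in 4; this pair is among those counted.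

Turning to a further pair of the class, the gap in the conductor-like model of toluene is estimated as the gap in the gas phase, plus or minus 0.3 kcal/mol in eight cases of ten; against a gap's 0.1 kcal/mol, a barrier's own median move is 0.3 kcal/mol: twice as much or more; the 0.3 kcal/mol comes from the spread of the gaps' moves and says nothing of the error of the continuum model.

Worked on this pair: a move of 0.4 kcal/mol, beyond the allowance of 0.3 kcal/mol; the pair's order holds: the 2-pyridyl member has the lower barrier in the gas phase and in the conductor-like model of toluene.

How often such an estimate holds was counted on some computed cases of the class; for further cases it may hold less often.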